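Seeing `[CH2:8]=[CH2:1]` next to `N#[C:6][N:5](N)[NH2:9]`, the forecaster thought of a group transfer onto the alkene through a ring of the reacting atoms. The drawn structures give the bookkeeping. In the reactants the cyano carbon C6 is bonded to N5, and H9 is bonded to the neighbouring nitrogen N9. In the products, `[CH3:8][CH2:1][C:6]#N` and `[H]/[N:9]=[N:5]\N`, C6 is bonded to C1 and the former H9 to C8. So C1-C6 forms and C8-H9 forms, while C6-N5 breaks and H9-N9 breaks. N5-N9 rises to a double bond, and C1-C8 drops to a single bond. The whole step, with labels, is `[CH2:8]=[CH2:1].N#[C:6][N:5](N)[NH2:9]>>N#[C:6][CH2:1][CH3:8].[H]/[N:9]=[N:5]\N`.

For the barrier, the forecaster reasoned that the plain alkene has no substituent to help with developing charge. It reasoned that the new carbon-carbon bond would have to be made on its own terms, and that attack on a linear cyano carbon that must bend would be costly. The forecaster thought the nitrogen side would be the kinder part, since the lone pairs on nitrogen and the growing nitrogen-nitrogen double bond should ease the loss of the cyano group. With an unactivated alkene and a fairly strong carbon-nitrogen bond to cleave, the forecaster expected a demanding climb. On the look of the transition state, the forecaster assumed that the energy difference between the two sides would be small and that the bond changes would be coupled, so it expected a central transition state. The forecaster pictured the new bond from C1 to the cyano carbon as still long there. It expected the bond from N9 to H9 to be stretched, with the hydrogen sitting roughly between its two partners.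

The RGD1 data set gives the saddle point and the energies: electronic energies at B3LYP-D3/TZVP in the gas phase, each side as the set optimised it, each molecule on its own. Ours, on the set's geometries, are the bond orders (Wiberg, IAO basis) and the IAO charges, at B3LYP-D3(BJ)/def2-SVP. The set assigned the saddle point to this reaction with a trained classifier, and it reports no path followed from it at a DFT level.

At the saddle point the reacting atoms form a ring of six atoms: C1, C6, N5, N9, H9 and C8. The carbon-carbon contact comes next, and the optimised structure has a C1-C6 distance of 1.81 Å at the transition state. For that bond, the forecast of 2.15 Å for C1-C6 is 0.34 Å longer than the calculated value. Its partner on the other side of the cyano carbon shows a C6-N5 distance of 1.56 Å.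

Now the hydrogen. The computed geometry places it with an H9-N9 distance of 1.27 Å. The forecast of 1.30 Å for H9-N9 is 0.03 Å longer than the calculated value and counts as a hit. Toward the carbon that receives it, the same structure has a C8-H9 distance of 1.35 Å.

Bond orders describe the same picture in another currency. On the two bonds that form: the bond order of C1-C6 at the transition state, 0.61, is larger than that of C8-H9, 0.45. On the two that break: the bond order of H9-N9 at the transition state, 0.48, is smaller than that of C6-N5, 0.79. The two bonds that only change their order appear as N5-N9 with a bond order of 1.28 at the transition state and C1-C8 with a bond order of 1.28. Expressed as shares of the change between reactants and products, C1-C6 has made 57% of its change in bond order, and C6-N5 has made 32% of its change in bond order. For the hydrogen, C8-H9 has made 46% of its change in bond order, and H9-N9 has made 48% of its change in bond order. Over the set, the four forming and breaking bonds have made 46% of their change in bond order on average, and the calculation assigns a synchronicity of 0.90 at the transition state. As to where the saddle point sits between the two sides, the blind forecast that the transition state would be central holds: this is a central transition state.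

That leaves the energies. The balance between the two sides comes out as a -27.6 kcal/mol reaction energy. At this level, with each molecule on its own, that is a larger energy difference than the forecaster assumed. The way back has a reverse barrier of 80.4 kcal/mol above the separate products. In the forward direction the calculation finds a 52.8 kcal/mol barrier above the separate reactants. On this height, the blind forecast of 37.0 kcal/mol for the barrier lies 15.8 kcal/mol under the calculated value.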